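Start with what the drawing shows. The diene `Cl[C:3]([CH:5]=[CH2:1])=[CH2:9]` carries a chlorine on its inner carbon C3, while its ends C1 and C9 are plain methylene carbons. In the alkene partner `CC(=O)/[CH:8]=[CH:4]/Cl` the acetyl group sits on C8 and a chlorine on C4. The product is `CC(=O)[C@H:8]1[CH2:1][CH:5]=[C:3](Cl)[CH2:9][C@@H:4]1Cl`, a six-membered ring. Two bonds form, C1-C8 and C9-C4. C5-C3 rises to a double bond. C1-C5 drops to a single bond, C3-C9 drops to a single bond, and C8-C4 drops to a single bond. The path treated is the exo one with the acetyl carbonyl group s-cis to the reacting C8-C4 double bond, and the reacting atoms make a ring of six at the transition state.

What would one expect for the energies from the structures alone? The forecaster reasoned that the acetyl group and the chlorine pull electron density out of the alkene partner, and it reasoned that the diene with its weakly donating chlorine should be a fair partner for it. The forecaster thought that the exo arrangement should lie a little above the endo one. It also expected the chlorines on both partners to make the approach somewhat harder and to weaken the driving force slightly. The forecaster argued that trading two pi bonds for two sigma bonds in a ring should release a lot of energy, and it expected the substituents to trim this only slightly.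

Before any value, the convention: the level is ωB97M-V/def2-TZVP//B3LYP-D3(BJ)/def2-SVP in the gas phase and the energies are given in electronic energy, unless something else is named; a barrier is counted from the separated molecules. For the climb to the saddle point the calculation finds a barrier in electronic energy above the separated molecules at ωB97M-V/def2-TZVP//B3LYP-D3(BJ)/def2-SVP in the gas phase that comes to 17.7 kcal/mol. On the height of that climb, the blind forecast of 21.0 kcal/mol for the barrier in electronic energy above the separated molecules at ωB97M-V/def2-TZVP//B3LYP-D3(BJ)/def2-SVP in the gas phase came out 3.3 kcal/mol too high. The energy of the whole step comes out as a reaction energy in electronic energy between the separate, relaxed molecules of the two sides at ωB97M-V/def2-TZVP//B3LYP-D3(BJ)/def2-SVP in the gas phase that comes to -49.0 kcal/mol. The blind forecast of -34.0 kcal/mol for the reaction energy in electronic energy between the separate, relaxed molecules of the two sides at ωB97M-V/def2-TZVP//B3LYP-D3(BJ)/def2-SVP in the gas phase came out 15.0 kcal/mol too high.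

The same saddle point can be quoted in other kinds of energy. Zero-point energy is the vibrational energy that a molecule keeps even in its lowest state. With it included one has a barrier in electronic energy with zero-point energy above the separated molecules at ωB97M-V/def2-TZVP//B3LYP-D3(BJ)/def2-SVP in the gas phase that comes to 19.3 kcal/mol. The enthalpy version is a barrier in enthalpy above the separated molecules at ωB97M-V/def2-TZVP//B3LYP-D3(BJ)/def2-SVP in the gas phase that comes to 18.6 kcal/mol. Moving on to free energy, going from electronic energy to free energy (harmonic, 1 atm) at B3LYP-D3(BJ)/def2-SVP in the gas phase raises the barrier, counted from the separated molecules, by 14.8 kcal/mol. With the low modes treated after Grimme and the other standard state, the computed value is a barrier in free energy (low modes after Grimme, 1 M) above the separated molecules at ωB97M-V/def2-TZVP//B3LYP-D3(BJ)/def2-SVP in the gas phase that comes to 31.4 kcal/mol.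

Then there is the starting point of the count. The two partners can first form a complex, and from there the calculation has a barrier in electronic energy above the complex of the two partners at ωB97M-V/def2-TZVP//B3LYP-D3(BJ)/def2-SVP in the gas phase that comes to 20.3 kcal/mol. At the level of the geometries, counted from the complex of the two partners the barrier in electronic energy at B3LYP-D3(BJ)/def2-SVP in the gas phase is 3.8 kcal/mol higher than counted from the separated molecules. Keep basis-set superposition in mind: with a double-zeta basis, partners that sit close use each other's basis functions, so the complex and the saddle point both come out a few kcal/mol too low relative to the separated molecules.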